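`CC(=O)/[C:7](C)=[S+:4]/[O-:6].c1coc(C[C:8]#[CH:1])n1`

Question: how high is the barrier of this step, and how far does that number differ from one level of theory to the next?

The bonds change in a ring of five reacting atoms at the saddle point, C7, S4, O6, C8 and C1, in this step: `CC(=O)/[C:7](C)=[S+:4]/[O-:6].c1coc(C[C:8]#[CH:1])n1>>CC(=O)[C@@:7]1(C)[S:4][O:6][C:8](Cc2ncco2)=[CH:1]1`. On the left, C7 carries an acetyl group and a methyl group and is double-bonded to S4, which carries O6. C8 and C1 are the two alkyne carbons, and C8 bears the methylene group with the oxazole ring. Two new bonds close a ring on the right: C7-C1 and O6-C8. C7-S4 drops to a single bond, and C1-C8, drawn triple on the left, is drawn double on the right. As drawn, from left to right, this step is a 1,3-dipolar cycloaddition of a sulfine (a thiocarbonyl oxide) to an alkyne. This sulfine has two forms, and this step starts from the one with the larger group on carbon across from the oxygen; its barrier and reaction energy count from that form alone.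

The saddle point and the minima on both sides were optimised at B3LYP-D3(BJ)/def2-SVP, and every other level here is a single point on those geometries. What does each of those levels do to the barrier, and what value does each one reach? Unless something else is named, barriers are counted from the separated molecules and given in electronic energy, in the gas phase, at B3LYP-D3(BJ)/def2-SVP.

Take the shifts one level at a time. With the same functional on a second basis set, set against B3LYP-D3(BJ)/def2-SVP, B3LYP-D3(BJ)/6-31G(d)//B3LYP-D3(BJ)/def2-SVP moves the barrier, counted from the separated molecules, by 0.1 kcal/mol: the two values count as about the same; both barriers are in electronic energy in the gas phase. With a second functional on that basis set, set against B3LYP-D3(BJ)/def2-SVP, M06-2X/6-31G(d)//B3LYP-D3(BJ)/def2-SVP raises the barrier, counted from the separated molecules, by 3.5 kcal/mol; both barriers are in electronic energy in the gas phase. With a third functional on the original basis set, set against B3LYP-D3(BJ)/def2-SVP, ωB97X-D/def2-SVP//B3LYP-D3(BJ)/def2-SVP raises the barrier, counted from the separated molecules, by 5.6 kcal/mol; both barriers are in electronic energy in the gas phase. With that third functional on a third basis set, set against B3LYP-D3(BJ)/def2-SVP, ωB97X-D/def2-TZVP//B3LYP-D3(BJ)/def2-SVP raises the barrier, counted from the separated molecules, by 12.9 kcal/mol; both barriers are in electronic energy in the gas phase. With a fourth functional on that basis set, set against B3LYP-D3(BJ)/def2-SVP, ωB97M-V/def2-TZVP//B3LYP-D3(BJ)/def2-SVP raises the barrier, counted from the separated molecules, by 9.3 kcal/mol; both barriers are in electronic energy in the gas phase.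

Now the barriers themselves, in the same order. The calculation starts from an 11.6 kcal/mol barrier at B3LYP-D3(BJ)/def2-SVP in the gas phase, in electronic energy, above the separated molecules. The second basis set yields an 11.5 kcal/mol barrier at B3LYP-D3(BJ)/6-31G(d)//B3LYP-D3(BJ)/def2-SVP in the gas phase, in electronic energy, above the separated molecules. The second functional brings a 15.1 kcal/mol barrier at M06-2X/6-31G(d)//B3LYP-D3(BJ)/def2-SVP in the gas phase, in electronic energy, above the separated molecules. The third functional comes to a 17.2 kcal/mol barrier at ωB97X-D/def2-SVP//B3LYP-D3(BJ)/def2-SVP in the gas phase, in electronic energy, above the separated molecules. On its other basis set, the same functional has a 24.5 kcal/mol barrier at ωB97X-D/def2-TZVP//B3LYP-D3(BJ)/def2-SVP in the gas phase, in electronic energy, above the separated molecules. The fourth functional closes the series with a 20.9 kcal/mol barrier at ωB97M-V/def2-TZVP//B3LYP-D3(BJ)/def2-SVP in the gas phase, in electronic energy, above the separated molecules.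

Now the reaction energies, in the same order of levels. The first two levels yield a reaction energy of -64.4 kcal/mol at B3LYP-D3(BJ)/def2-SVP in the gas phase, in electronic energy, between the separate, relaxed molecules of the two sides and a reaction energy of -62.3 kcal/mol at B3LYP-D3(BJ)/6-31G(d)//B3LYP-D3(BJ)/def2-SVP in the gas phase, in electronic energy, between the separate, relaxed molecules of the two sides. The next two yield a reaction energy of -67.9 kcal/mol at M06-2X/6-31G(d)//B3LYP-D3(BJ)/def2-SVP in the gas phase, in electronic energy, between the separate, relaxed molecules of the two sides and a reaction energy of -69.2 kcal/mol at ωB97X-D/def2-SVP//B3LYP-D3(BJ)/def2-SVP in the gas phase, in electronic energy, between the separate, relaxed molecules of the two sides. The remaining two yield a reaction energy of -51.3 kcal/mol at ωB97X-D/def2-TZVP//B3LYP-D3(BJ)/def2-SVP in the gas phase, in electronic energy, between the separate, relaxed molecules of the two sides and a reaction energy of -54.2 kcal/mol at ωB97M-V/def2-TZVP//B3LYP-D3(BJ)/def2-SVP in the gas phase, in electronic energy, between the separate, relaxed molecules of the two sides.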